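`CC1(C)C[C@@:3]2(C)[N:9]=[N:6][C@@H:5]1[N:1]=[N:4]2>>CC1(C)C[C:3](C)=[N:9][N:6]=[CH:5]1.[N:1]#[N:4]`

`CC(=O)[C@@]1(C)C[C@:3]2(C)[N:9]=[N:6][C@H:5]1[N:1]=[N:4]2>>CC(=O)[C@@]1(C)C[C:3](C)=[N:9][N:6]=[CH:5]1.[N:1]#[N:4]`

The two reactions shown share their class: either one, taken from left to right as drawn, is a retro-Diels-Alder loss of dinitrogen from the bridged adduct of an azine and an alkene or allene.

One group separates the two structures: the methyl member carries two methyl groups on the ring carbon bonded to C5, and the acetyl member has an acetyl group in place of one of them. The left-hand side of each reaction is a single bridged molecule. Its bridgeheads, C3 and C5, are joined by three bridges: one through N9 and N6, one through N4 and N1, and one of two carbons. The right-hand side of each reaction is two molecules: a six-membered ring holding C3, N9, N6 and C5, and dinitrogen, made of N1 and N4. Two bonds break, C3-N4 and N1-C5. C3-N9 rises to a double bond. C5-N6 rises to a double bond. N4-N1 rises to a triple bond. N6-N9 drops to a single bond. On the left-hand side, the changed group stands next to the bridgehead C5. On the right-hand side, it stands on the same carbon, next to C5, which is now double-bonded to N6. A ring methylene lies between that carbon and C3.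

Lower means more negative or less positive, and a lower member is named only where the two differ by more than 1.0 kcal/mol; both reaction energies are defined alike: the difference between the separate, relaxed molecules of the two sides, with the left-hand side subtracted; the four reaction energies are electronic energies, computed at B3LYP-D3(BJ)/def2-SVP; the structures of reactants and products were optimised once, in the gas phase, and both media use them.

The methyl member's reaction energy in the gas phase amounts to -32.5 kcal/mol, the acetyl member's to -33.7 kcal/mol: the acetyl member is lower in reaction energy by 1.2 kcal/mol.

The reaction energies in a conductor-like polarizable continuum model of toluene are -32.7 kcal/mol (the methyl member) and -33.9 kcal/mol (the acetyl member): the acetyl member is lower in reaction energy by 1.2 kcal/mol.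

The difference, the acetyl member's reaction energy less the methyl member's, is what a formal exchange would cost or give: the acetyl member's reaction forwards together with the methyl member's backwards.

Between the gas phase and the conductor-like model of toluene the shifts in reaction energy are -0.2 kcal/mol for the methyl member, -0.2 kcal/mol for the acetyl member: the difference stays at -1.2 kcal/mol, the same to the tenth.

For 416 counted pairs from 385 reactions of the class, signs aside, the median is 1.3 kcal/mol for a reaction energy's shift and 0.2 kcal/mol for a difference's change, and 0.4 kcal/mol bounds the change in eight pairs out of ten; of 191 pairs with a lower member in the gas phase, that member is still the lower in the conductor-like model of toluene in 179, the other one in none, and the call is too close in 12; the pairs counted for the class include this pair.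

For a pair of the class that was not counted, estimate the difference in the conductor-like model of toluene by the one in the gas phase; eight times out of ten the two lie within 0.4 kcal/mol; the ranking is kept in 179 of 191 ranked pairs; one reaction energy alone shifts by 1.3 kcal/mol in the median, at least double the 0.2 kcal/mol of a difference; agreement between the two settings is counted; the accuracy of the continuum model is a separate matter.

The rule holds exactly here: the difference is the same to the tenth at both settings; and the acetyl member keeps the lower reaction energy from the gas phase to the conductor-like model of toluene.

How often such an estimate holds was counted on some computed cases of the class; for further cases it may hold less often.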